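Two phenyl rings flank the reacting atoms in `c1ccc([C:1](=[O:6])[N-:8][N+:9]#[C:7]c2ccccc2)cc1>>c1ccc(-[c:1]2[o:6][c:7](-c3ccccc3)[n:9][n:8]2)cc1`: one sits on C7, the other on C1. C7 has two neighbours, its phenyl ring and N9, and it is tied to N9 by a carbon-nitrogen triple bond. N9 carries a formal plus charge and is joined to N8, which carries a formal minus charge. N8 is bonded to C1, the carbon of a benzoyl group, and O6 is the oxygen of that group's carbonyl. C1 has three neighbours: O6, N8 and its phenyl ring. Read along its backbone, the starting molecule is an open chain of five atoms with C7 at one end and O6 at the other, and no second molecule takes part in the drawing. The new bond C7-O6 forms between those two chain ends. C1-O6 drops to a single bond, N8-C1 rises to a double bond, and C7-N9 drops from a triple to a double bond. No bond breaks outright in the drawing. The product has a five-membered ring of one oxygen, two nitrogens and two carbons, and it carries no formal charges. A card (a summary in numbers, counted over reactions of one class) of this reaction's class rests on 36 reactions that we have computed ourselves; each is, as drawn, a ring closure of an N-acyl nitrile imine to a 1,3,4-oxadiazole; without exception they start from a nitrile imine with a carbon-bound group on the nitrile carbon and an acyl, methoxycarbonyl, dimethylcarbamoyl or (methylthio)carbonyl group on the end nitrogen. All energies here are electronic, at ωB97M-V/def2-TZVP//B3LYP-D3(BJ)/def2-SVP in the gas phase, and a barrier is measured from the minimum at the reactant end of the path. 5.1 kcal/mol is the card's median barrier, and 4.8 kcal/mol to 5.7 kcal/mol holds eight of ten of its barriers. The card checks itself: one member is left out and estimated by the median of the rest, and so each in turn; the mean miss is 0.4 kcal/mol, and 100% of the members are met within two kcal/mol. Made without this reaction, the estimate is 5.1 kcal/mol. Calculated, this reaction's barrier is 5.1 kcal/mol. Held against the range that eight in ten of the card's barriers fill, this barrier lies inside it. The estimate came out exactly right, to the tenth; the card's mean error is 0.4 kcal/mol. At the saddle point, in eight of ten of the card's reactions C7-O6 measures between 2.28 Å and 2.31 Å; the card's estimate is 2.30 Å, the calculated length 2.31 Å.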